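Start with the groups on the ring as drawn, and keep this reaction in front of you: `COC(=O)O[C:1]1=[CH:7][C@@:9](C)([C:6](C)=O)[CH:2]=[CH:8]1>>COC(=O)O[C:1]1=[CH:8][C@H:2]([C:6](C)=O)[C:9](C)=[CH:7]1`. What sits on the atoms that react? In the reactant, C9 carries two groups, a methyl group and an acetyl group. The acetyl group is attached through its carbonyl carbon, C6, and C6 bears its own methyl group and its carbonyl oxygen. Next to C9 stands C2, a ring carbon with one hydrogen, joined by a double bond to C8, which also has one hydrogen. On the other side of C9 stands C7, again with one hydrogen, joined by a double bond to C1. And what about C1? It is bonded to both C7 and C8, and it bears the ring's one oxygen substituent, a carbonate group that ends in a methoxy group. Count the ring and you find five carbon atoms, with two double bonds, on both sides of the arrow.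

As drawn, from left to right, this step is a [1,5]-sigmatropic shift of an acyl group around a cyclopentadiene ring.

So which bonds change? Look at C6, the atom that moves. The C6-C9 bond breaks and the C6-C2 bond forms, in the same step. The acetyl group therefore passes from C9 to its ring neighbour C2, and it keeps its methyl group and its oxygen on the way. What do the ring bonds do in answer? You can read that off the product. C9-C7 rises to a double bond. C8-C1 rises to a double bond. C2-C8 drops to a single bond. C1-C7 drops to a single bond.

Now take stock of the product, atom by atom. C2 carries its hydrogen and the acetyl group, and it is the ring carbon with four single bonds. C9 has kept its methyl group and now sits in the double bond to C7. The carbonate group stays on C1, whose double bond now runs to C8. As drawn, C9 is the stereocentre of the reactant and C2 is the stereocentre of the product.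

How far a bond has come means the share that it has made of its change in Wiberg bond order between the path's two ends; energies are electronic, at B3LYP-D3(BJ)/def2-SVP, in the gas phase, counted from the minimum at the reactant end of the path. The barrier comes to 19.3 kcal/mol, the reaction energy to -2.2 kcal/mol. The saddle point has C6-C2 at 1.95 Å (bond order 0.40) and C6-C9 at 1.94 Å (bond order 0.41). 49%: so far, on the mean, the two forming and breaking bonds have come at the saddle point; over 97 steps of the class, computed alike, the median is 50%, and the middle eight tenths run from 48% to 52%: this step lies at the lower edge of that span, within a point of its end. These steps split at their median reaction energy, -1.7 kcal/mol: the half with the lower reaction energies has its saddle points at a median of 49%, the other half at 50%: within a point of each other: in this class the two halves do not part; this step is of the half with the lower reaction energies. Three classes computed alike, in the order of their median reaction energies, each with that median and with the median of how far the bonds have come at its saddle points: a gas-phase insertion of a singlet carbene into the O-H bond of a single alcohol molecule, 31 steps: -60.7 kcal/mol, 59%; a [4+2] cycloaddition of an alpha-oxoketene with a carbonyl compound to a 1,3-dioxin-4-one, 91 steps: -23.1 kcal/mol, 24%; this step's class, 97 steps: -1.7 kcal/mol, 50%. Within 2 points of the median of this step's class: there lie eight of ten or more of its steps, and so much a next step of the class has to allow for.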